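Student: In `N(c1c(n([CH2:8]C(NC(C)C)=O)ccc1)=O)C(c1ccccc1)=O.c12c(C(=O)[N:3]([O:9])C2=O)cccc1>>c1c(C(=O)Nc2cccn([CH:8]C(=O)NC(C)C)c2=O)cccc1.[OH:9][N:3]1C(=O)c2ccccc2C1=O`, what is the barrier, and what do the changing bonds look like at the saddle point?

Tutor: The forecaster's first thought went to the radical that C8 would become. It reasoned that a carbon between the pyridone ring nitrogen and the amide carbonyl would be helped by both neighbours. It expected a weakened donor effect because the nitrogen lone pair was partly committed to the ring and its carbonyl. The radical should still delocalise into the ring and the amide group, so the forecaster judged the carbon-hydrogen bond to be considerably weaker than an ordinary one.

Then came the other partner. The forecaster reasoned that the two imide carbonyls made the oxyl electrophilic. It thought the ring nitrogen would help at the transition state, and it expected the amide carbonyl to work somewhat against this polar effect. Part of the energy holding the two partners together would have to be given back at the transition state.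

For the geometry, the forecaster pictured a roughly central transition state. It reasoned that an oxygen-hydrogen bond was inherently shorter than a carbon-hydrogen bond, so it expected H8-O9 to be the shorter of the two there.

Now let us read the structures ourselves. C8 carries two hydrogens, the ring nitrogen and the amide carbon, and O9 sits on N3 of the imide ring. As drawn, the C8-H8 bond breaks and H8-O9 forms.

Read left to right, the step is a hydrogen atom transfer to the phthalimide N-oxyl radical.

What remains is to put numbers on all of this. The scale is gas-phase electronic energy, from the complex of both partners. OrbMol v2 (a neural network potential) produced energies and structures. The potential mimics ωB97M-V with def2-TZVPD. Electronic energies were corrected by a small network trained on like steps at the potential's target DFT level.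

So how high is it? This step faces a 27.0 kcal/mol barrier, and the blind forecast of 14.0 kcal/mol for the barrier lay 13.0 kcal/mol too low. The step also carries an energy of reaction of 7.9 kcal/mol, from the first minimum to the last, where the products stay together as one complex. One conformer and arrangement of the partners was followed, and a lower one may exist.

What about the link between O9 and its nitrogen? The three structures give N3-O9 of length 1.25 Å at the start of the path, N3-O9 measuring 1.33 Å at the saddle and N3-O9 measuring 1.36 Å at the path's end.

Now take the bond that breaks. The reactants have C8-H8 measuring 1.09 Å at the reactant end. The saddle point shows C8-H8 measuring 1.34 Å at the saddle, and the guess of 1.30 Å for C8-H8 turned out 0.04 Å too short.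

Finally, look at the bond that forms. The product has H8-O9 measuring 0.98 Å at the product end. The saddle point shows an H8-O9 distance of 1.21 Å. The guess of 1.21 Å for H8-O9 was right to the printed digit. Zero-point energy is not part of the electronic energies, and a hydrogen moves in this step. Not drawn is a hydrogen bond at the end, from the former H8 to a carbonyl oxygen (three bonds from C8). A hydrogen bond that is not drawn joins a hydrogen on nitrogen that stays on its atom to a carbonyl oxygen (two bonds from N3) at the transition state and at the end.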